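`[N:3]1([CH2:5][CH2:7][CH:4]([CH2:1][CH2:6]1)[n:2]1c2ccccc2nn1)S(=O)(c1ccc(CNC(=O)c2ccc(Cl)cc2)s1)=O`

The molecule is a chain of rings. A benzene ring with a chlorine atom opposite its carbonyl-bearing carbon is bound through an amide and a methylene group to a thiophene. The other carbon next to the thiophene sulfur carries a sulfonyl group, whose sulfur is bonded to the piperidine nitrogen N3. Across the piperidine, C4 bears a benzotriazole, attached through the ring nitrogen N2.

`[N:3]1([CH2:5][CH2:7][CH:4]([CH2:1][CH2:6]1)[n:2]1c2ccccc2nn1)S(=O)(c1ccc(CNC(=O)c2ccc(Cl)cc2)s1)=O`

The moving part is the piperidine ring itself, C5-C7-C4-C1-C6-N3, with N3 and C4 facing each other across it. The step is a piperidine ring leaving its chair. No bond forms or breaks along the path, and the sulfonyl group stays on N3 and the benzotriazole on C4. Geometries and energies were taken from OrbMol v2, which is a neural network potential.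

The forecaster began from the starting chair and judged it not the best one, with the benzotriazole on C4 pressing against the axial hydrogens on C5 and C6. That strain lifted the starting point, and the forecaster reasoned that twisting the ring released part of it, trimming both the barrier and the end energy against a plain carbon ring. The sulfonyl group on N3 seemed to help too, leaving the nitrogen fairly flattened and the torsions about it softer than those about a saturated carbon. The ring was pictured crossing its transition region with the flattened portion near N3, at a reduced torsional penalty. The sulfonyl group and the thiophene arm lay far from C4 and were taken simply to follow along. Attraction between the benzotriazole and the distant aromatic arm was set aside as minor. Starting from usual values for an unstrained ring, the forecaster subtracted for the axial relief and the soft nitrogen and arrived at a figure for each energy.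

The calculated path runs through three points: in the chair, at the top of the barrier, and in the boat-like form. In the chair, N2 on C4 is axial. A chair with an axial group need not be the lower of the ring's two chairs. From the chair the ring passes to a boat-like form. In the chair the angle sum at N3 is about 345°, at the top of the barrier 360°, in the boat-like form about 360°. The total pucker of the ring moves from 0.54 Å through 0.59 Å at the top of the barrier to 0.72 Å. The zero is the first minimum, with gas-phase electronic energy. The ring crosses a barrier of 5.5 kcal/mol. The path was followed from a single initial conformer. Counted from the start, the final form is 4.0 kcal/mol higher. Leaving the boat-like form costs 1.5 kcal/mol for the reverse step. The potential was built to copy ωB97M-V in def2-TZVPD. Two verdicts close the comparison with the forecast. On the barrier the forecaster said 9.5 kcal/mol, which is 4.0 kcal/mol too high. For end minus start the guess, 4.0 kcal/mol, equals what was computed. The opposite chair lies beyond this step and was not computed.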